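`O=[N+]([O-])c1cccc(-[c:9]2[o:3][c:8](=O)[s:7][n:5]2)c1`

Two bonds have to be broken, C9-O3 and S7-C8, and no pair of atoms has to be newly joined in the reaction `O=[N+]([O-])c1cccc(-[c:9]2[o:3][c:8](=O)[s:7][n:5]2)c1>>O=[C:8]=[O:3].O=[N+]([O-])c1cccc([C:9]#[N+:5][S-:7])c1`. The step drawn here, read from left to right, is a loss of carbon dioxide from a 1,3,4-oxathiazol-2-one to a nitrile sulfide. The reactant, `O=[c:8]1[o:3][c:9](-c2cccc([N+](=O)[O-])c2)[n:5][s:7]1`, is a five-membered heterocycle whose ring holds one oxygen, one sulfur, one nitrogen and two carbons. In the labelled drawing, C9 is bonded to O3 and N5, O3 to C8, C8 to S7, and S7 to N5. Beyond its ring neighbours O3 and S7, C8 carries an exocyclic oxygen as a carbonyl group. Beyond its ring neighbours O3 and N5, C9 carries a phenyl ring, and this phenyl ring bears a nitro group meta to the position joined to C9. No ring atom bears hydrogen. The two broken bonds divide the ring into one fragment of C8 and O3 and another of C9, N5 and S7. The smaller species on the product side, `O=[C:8]=[O:3]`, is carbon dioxide: C8 stands between O3 and the former carbonyl oxygen, with a double bond to each. C8-O3 rises to a double bond. The other product, `O=[N+]([O-])c1cccc([C:9]#[N+:5][S-:7])c1`, is an open chain running from the aryl-bearing C9 through N5 to S7. C9-N5 is drawn there as a triple bond. N5 bears a formal positive charge, and S7, now bonded to N5 alone, bears a formal negative charge. Both levels are run on one set of geometries, from B3LYP-D3(BJ)/def2-SVP; a reaction energy is the difference between the separate, relaxed molecules of the two sides; the energies are electronic, in the gas phase. The reaction energy of this step is 10.3 kcal/mol at B3LYP/def2-SVP, 15.2 kcal/mol at B3LYP-D3(BJ)/def2-SVP; the shift is +4.9 kcal/mol. For this class (261 counted steps), the shift has a median of +4.8 kcal/mol, eight of ten from +4.5 kcal/mol to +5.3 kcal/mol; this step is among those counted and lies inside that span. For a further step of this class, the reaction energy at B3LYP-D3(BJ)/def2-SVP is estimated as the one at B3LYP/def2-SVP plus 4.8 kcal/mol, give or take 0.5 kcal/mol (how far the span above reaches from its median); it is the shift's spread that the margin measures: how near either level comes to the true value is another matter. Applied to this step, the rule turns 10.3 kcal/mol into 15.1 kcal/mol (plus 4.8 kcal/mol); the calculation at B3LYP-D3(BJ)/def2-SVP has 15.2 kcal/mol, a gap of 0.1 kcal/mol, inside the margin.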